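Which bonds have to be made and which broken in `O=[C:6]=[CH2:9].C[Si](C)(C)[C:7](C)=[C:1]=O>>C[Si](C)(C)[C@:7]1(C)[C:6](=O)[CH2:9][C:1]1=O`?

The step drawn here, read from left to right, is a [2+2] cycloaddition of two ketenes to a cyclobutane-1,3-dione.

Two bonds form, C9-C1 and C6-C7. No pair of atoms bonded in the reactants comes apart: C9-C6 drops to a single bond, and C7-C1 drops to a single bond.

What are the two molecules? The one on the left, `[CH2:9]=[C:6]=O`, is the unsubstituted ketene. Its end carbon C9 is a methylene end with two hydrogens, double-bonded to the central carbon C6, and C6 carries a doubly bonded oxygen. The other, `C[C:7](=[C:1]=O)[Si](C)(C)C`, is a ketene with the same chain of atoms and a substituted end. Its end carbon C7 bears a methyl group and a trimethylsilyl group and no hydrogen, and its central carbon C1 carries a doubly bonded oxygen.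

Which atom meets which? Each new bond joins the end carbon of one ketene to the central carbon of the other. C9, the methylene end, meets C1, and C7, the substituted end, meets C6. The central carbons C6 and C1 remain unbonded to each other, and so do the end carbons C9 and C7.

What is new in `C[C:7]1([Si](C)(C)C)[C:6](=O)[CH2:9][C:1]1=O`? A four-membered ring of carbon atoms, closed by C9-C1 and C6-C7. C7 now bears its methyl and trimethylsilyl groups and two ring bonds. C9 stands as a ring methylene between the carbonyl carbons C6 and C1, each of which keeps its oxygen.

Geometries from B3LYP-D3(BJ)/def2-SVP; on them electronic energies in the gas phase, barriers from the separated molecules. -6.1 kcal/mol: by so much this step's barrier moves from B3LYP/def2-SVP, 30.8 kcal/mol, to B3LYP-D3(BJ)/def2-SVP, 24.7 kcal/mol. For that change the class's median is -6.1 kcal/mol over 99 steps computed alike; eight of ten lie between -8.0 kcal/mol and -4.8 kcal/mol; this step lies inside that span. A next step of this class computed alike: its barrier at B3LYP/def2-SVP plus the class's median, give or take 1.9 kcal/mol, is what to expect at B3LYP-D3(BJ)/def2-SVP: it held in eight of ten or more of these steps. On this step itself 30.8 kcal/mol with the median added gives 24.7 kcal/mol, 0.0 kcal/mol from the 24.7 kcal/mol at B3LYP-D3(BJ)/def2-SVP: within that allowance.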